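`[Pd+:5](<-[OH:6][B-:1](O)([c:3]1ccc(cc1)F)O)(<-[P:4](C1CCCCC1)(C1CCCCC1)C1CCCCC1)[c:2]1c(/C=N/O)c(ncn1)NCc1ccc(cc1)N`

Start with the metal, and you find three groups around Pd5: a pyrimidine ring held through C2, a phosphine, and the hydroxy oxygen O6, which leads on to boron. Here is the step. `[Pd+:5](<-[OH:6][B-:1](O)([c:3]1ccc(cc1)F)O)(<-[P:4](C1CCCCC1)(C1CCCCC1)C1CCCCC1)[c:2]1c(/C=N/O)c(ncn1)NCc1ccc(cc1)N>>[Pd:5]([c:2]1c(/C=N/O)c(ncn1)NCc1ccc(cc1)N)(<-[P:4](C1CCCCC1)(C1CCCCC1)C1CCCCC1)([c:3]1ccc(cc1)F)<-[OH:6][B:1](O)O` Which phosphine is it? The phosphine is tricyclohexylphosphine, bound through P4. Now look along the pyrimidine ring: the carbon beside C2 carries an oxime, and the next carbon carries an amine nitrogen with a benzyl group that ends in an aniline. What sits on boron? B1 holds O6, further hydroxy groups, and a fluorophenyl ring through C3. The step is the transmetalation of an aryl boronate to palladium. Which group moves? You follow that fluorophenyl ring from boron to the metal. Pd5-C3 forms and C3-B1 breaks. The neural network potential OrbMol v2 produced energies and coordinates. Where does C3 sit before anything happens? The drawing leaves it out, but C3 bridges B1 and Pd5 from the start. Only this step of the coupling was computed, starting from the bound boronate. What faces what around the metal? Around Pd5, C3 faces P4 and O6 faces C2 in the transition state. How far has the new bond come? Pd5-C3 runs from 2.34 Å in the form it leaves to 2.16 Å at the saddle point and to 2.04 Å in the form it reaches. And the old one? C3-B1 is 1.66 Å in the form it leaves and 2.02 Å at the saddle point. The potential mimics ωB97M-V in def2-TZVPD. What happens on the oxygen that links boron to the metal? In the form it leaves B1-O6 is 1.55 Å, at the transition state 1.47 Å, in the form it reaches 1.40 Å. Pd5-O6 is 2.14 Å in the form it leaves and 2.17 Å at the transition state. What about the pyrimidine carbon on the metal? Pd5-C2 moves from 1.98 Å through 1.98 Å at the saddle to 1.97 Å. And the shape at boron? The sum of the three oxygen-boron-oxygen angles at B1 moves from 329° through 342° at the transition state to 360°. What does the step cost you? Barriers start from the starting form, in gas-phase electronic energy, unless noted. The step asks for a barrier of 10.8 kcal/mol in electronic energy. The barrier belongs to a single initial conformer. To return, you pay 12.9 kcal/mol in electronic energy for the reverse step. Where does it finish? The end lies 2.1 kcal/mol below the start in electronic energy. Turn to the thermal ledger and you read a barrier of 9.8 kcal/mol in free energy at 298 K, low modes after Grimme. In free energy at 298 K, the end minus the start is -3.5 kcal/mol.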